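`[Cl:2][C:4][Cl:9].C[SiH3:3]`

The carbon C4 of dichlorocarbene, `[Cl:2][C:4][Cl:9]`, carries two chlorine atoms, Cl2 and Cl9, and these are its only neighbours. The silicon Si3 of methylsilane, `C[SiH3:3]`, carries a methyl group and three hydrogens, one of them H3. The product side holds one molecule, `C[SiH2:3][C@@H:4]([Cl:2])[Cl:9]`. As drawn, from left to right, this step is an insertion of a singlet carbene into the Si-H bond of a hydrosilane. Two bonds are new on the product side: C4-Si3 and C4-H3. One bond is gone: Si3-H3. Both new bonds end at C4, and the atoms at their other ends, Si3 and H3, are the two atoms of the broken bond. The product carries a dichloromethyl group on Si3: C4 has four neighbours, Si3, the former H3, Cl2 and Cl9. Si3 also has four neighbours: the methyl carbon, two hydrogens and C4. Reaction energies are differences between the separate, relaxed molecules of the two sides; the geometries come from B3LYP-D3(BJ)/def2-SVP and stay the same at both levels; electronic energies in the gas phase are used throughout. This step's reaction energy reads -76.3 kcal/mol at B3LYP/def2-SVP and -81.9 kcal/mol at B3LYP-D3(BJ)/def2-SVP, a shift of -5.6 kcal/mol. In this class, with 39 steps counted, shifts run from -8.3 kcal/mol to -5.0 kcal/mol in eight cases of ten, with a median of -6.7 kcal/mol; among those counted, this step lies inside that span. For a further step of this class, take 6.7 kcal/mol off its reaction energy at B3LYP/def2-SVP to estimate the one at B3LYP-D3(BJ)/def2-SVP, usually to within 1.7 kcal/mol, as far as that span reaches from the median; what the margin covers is the shift's spread among the counted steps, not the error of either level. This step by the rule: -76.3 kcal/mol less 6.7 kcal/mol comes to -83.0 kcal/mol; at B3LYP-D3(BJ)/def2-SVP the calculation gives -81.9 kcal/mol, 1.1 kcal/mol away, inside the margin.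

How often such an estimate holds was counted on some computed cases of the class; for further cases it may hold less often.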